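A: The forecaster could see the structures, the bonds that change and what was asked. It could see no energy and no length from the calculation. The reaction as drawn is `C(c1c(OCC(F)(F)F)cccc1)NC(=O)c1nn(c(c1[CH:8]=[CH2:9])-c1ccccc1)-c1ccccc1.C[N:4](C)[CH2:5]>>c1(OCC(F)(F)F)ccccc1CNC(c1nn(-c2ccccc2)c(c1[CH:8][CH2:9][CH2:5][N:4](C)C)-c1ccccc1)=O`.

B: What sits where?

A: C5 carries N4, which bears two methyl groups. C8 stands on the pyrazole ring, and C9 is the methylene end of the vinyl group. The new bond is C9-C5, and C9-C8 becomes a single bond. As drawn, the step is an addition of a carbon radical to the unsubstituted end of a vinyl arene.

B: How did the forecaster reason toward a barrier?

A: It reasoned that the nitrogen lone pair would make the radical less reactive than a simple alkyl radical and strongly nucleophilic. It expected the amide group on the pyrazole ring to help charge transfer from the radical into the alkene. It thought the vinyl group would be twisted between the amide and the phenyl ring. The radical on C8 should then gain less conjugation at the saddle point. The forecaster concluded that the barrier should lie a little above that of an open styrene. It assumed that dispersion contact between the partners would add to the barrier.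

B: And the forming bond?

A: The forecaster argued that a strong sigma bond in place of a pi bond should make the step clearly exothermic. It expected an early transition state with a long C9-C5 distance.

B: Now the calculation.

A: Gas-phase electronic energy is meant, measured from the two partners' complex. OrbMol v2 (a neural network potential) supplied structures and energies.

B: What separates the two sides?

A: The step has a reaction energy of -22.4 kcal/mol from one end of the path to the other.

B: How high does the barrier lie?

A: The calculation arrives at a barrier that comes to 2.7 kcal/mol. The blind guess of 8.0 kcal/mol for the barrier lies 5.3 kcal/mol over the calculated value. The barrier counts from a single arrangement and conformer of the partners, and a lower one is not ruled out.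

B: Now the bonds. Take C9-C8 and N4-C5.

A: The geometries give C9-C8 at 1.33 Å at the reactant end and N4-C5 at 1.38 Å at the start of the path. Beside them stand C9-C8 at 1.49 Å at the product end of the path and N4-C5 at 1.45 Å at the path's end. The third picture has a C9-C8 distance of 1.36 Å at the transition state and N4-C5 at 1.37 Å in the transition state.

B: And the bond that forms?

A: The product has C9-C5 measuring 1.55 Å at the product end. The same bond appears with a C9-C5 separation of 2.35 Å in the transition state. The forecast of 2.30 Å for C9-C5 is 0.05 Å shorter than the calculated value. The potential was trained to match ωB97M-V/def2-TZVPD.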